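`C1CCC([C@@H:3]([CH:4]=[CH2:2])[S:1][C:5]#[N:8])C1>>C1CCC(/[CH:3]=[CH:4]/[CH2:2][N:8]=[C:5]=[S:1])C1`

`CC(=O)c1ccc([C@@H:3]([CH:4]=[CH2:2])[S:1][C:5]#[N:8])cc1>>CC(=O)c1ccc(/[CH:3]=[CH:4]/[CH2:2][N:8]=[C:5]=[S:1])cc1`

As drawn, from left to right, either reaction is a [3,3]-sigmatropic rearrangement of an allylic cyanate or thiocyanate to an isocyanate or isothiocyanate.

Same reacting core in the cyclopentyl member and the 4-acetylphenyl member: an allylic thiocyanate. Sulfur S1 sits on C3 and carries the cyano group, with C5 triple-bonded to N8. C3 also bears a hydrogen and a vinyl group, in which C4 is double-bonded to the terminal carbon C2. C3 is a stereocentre in each reactant.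

The drawn change is identical in both members. N8-C2 forms and S1-C3 breaks in the same step, and the reacting atoms form a ring of six atoms at the transition state. Around that ring, C3-C4 rises to a double bond, C4-C2 drops to a single bond, C5-S1 rises to a double bond, and N8-C5 drops to a double bond.

One group differs, and it sits directly on C3, an atom that loses a bond. In the cyclopentyl member, C3 carries a saturated five-membered carbon ring, joined through one ring carbon. In the 4-acetylphenyl member, C3 carries a benzene ring, with the acetyl group on the ring carbon para to the one bonded to C3, away from the reacting atoms.

Each product is an allylic isothiocyanate. N8 sits on the methylene carbon C2, and C5 links N8 to the terminal S1. The varied group stays on C3, now part of a trans alkene with C4, and C3 is no longer a stereocentre.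

Every barrier below is an electronic energy in the gas phase; gaps of 1.0 kcal/mol or less are left uncalled; both levels use one set of geometries, optimised at B3LYP-D3(BJ)/def2-SVP; a barrier means, for both members, the height above the reactant at its lowest located minimum.

At B3LYP/def2-SVP, the cyclopentyl member has a barrier of 16.7 kcal/mol and the 4-acetylphenyl member one of 13.0 kcal/mol; between the two lies a gap of 3.7 kcal/mol, the 4-acetylphenyl member being the lower.

At B3LYP-D3(BJ)/def2-SVP the calculation gives 16.3 kcal/mol for the cyclopentyl member and 12.1 kcal/mol for the 4-acetylphenyl member; the gap is 4.2 kcal/mol, and the lower barrier is the 4-acetylphenyl member's.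

With the change of level the cyclopentyl member's barrier moves by -0.4 kcal/mol and the 4-acetylphenyl member's by -0.9 kcal/mol; the gap between the two, counted as the 4-acetylphenyl member's barrier less the cyclopentyl member's, changes from -3.7 kcal/mol to -4.2 kcal/mol, by 0.5 kcal/mol.

For the 206 pairs counted in this class, which 148 reactions make up, a barrier's move has a median size of 1.5 kcal/mol, a gap's move one of 0.5 kcal/mol, and eight of ten gaps move by no more than 1.2 kcal/mol; where the gap is called at B3LYP/def2-SVP, in 144 pairs, the order holds at B3LYP-D3(BJ)/def2-SVP in 132, turns in none and is too close to call in 12; this pair is among those counted.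

As for a further pair of this class, what the gap is at B3LYP/def2-SVP serves as the estimate at B3LYP-D3(BJ)/def2-SVP, and eight of ten stay within 1.2 kcal/mol of that; a single barrier is another matter: its median move, 1.5 kcal/mol, is at least twice the gap's, 0.5 kcal/mol; the 1.2 kcal/mol comes from the spread of the gaps' moves and says nothing of the error of either level.

With 0.5 kcal/mol, the move of this pair's gap lies within the allowance of 1.2 kcal/mol; the 4-acetylphenyl member has the lower barrier at B3LYP/def2-SVP and at B3LYP-D3(BJ)/def2-SVP alike: the order holds.

How often such an estimate holds was counted on some computed cases of the class; for further cases it may hold less often.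

Outside that comparison, on the same geometries, the more reliable ωB97M-V/def2-TZVP gives barriers of 24.8 kcal/mol for the cyclopentyl member and 22.7 kcal/mol for the 4-acetylphenyl member.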